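Student: For the step `O=[N+]([O-])c1cccc([CH2:8][C:7](=[O:9])[N-:1][Cl:3])c1>>O=[N+]([O-])c1cccc([CH2:8][N:1]=[C:7]=[O:9])c1.[Cl-:3]`, how high is the barrier, and what does the transition state look like?

Tutor: The forecaster thought that C8 would shift from C7 to N1 while chloride would leave in the same motion.

The step drawn here, read from left to right, is a Hofmann rearrangement of an N-haloamide anion to an isocyanate and a halide ion.

Let us read the drawing slowly before we go on. C7 carries the carbonyl oxygen O9 and is joined to both C8 and N1. N1 bears the chlorine Cl3 and the formal negative charge of the anion. C8 is a methylene group on a benzene ring, and a nitro group stands meta to it on that ring. On the right of the arrow, C8-N1 is a new bond, while C8-C7 and N1-Cl3 are lost. C7-N1 rises to a double bond, and Cl3 stands alone as chloride.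

Now come back to the forecaster, who had only this drawing to go on. The forecaster reasoned that the meta nitro group would withdraw electrons and make C8 a poorer migrating group. It expected this deactivation to add to the barrier. The forecaster argued that solvation of the departing chloride should keep the barrier from climbing. It judged that the barrier would rest on these two opposing effects.

The forecaster pictured C8 bridging C7 and N1 at the transition state. It expected C8-C7 to be stretched beyond a normal single bond but still unbroken. The forecaster expected N1-Cl3 to be substantially elongated, on the mistaken premise that a developing lone pair on nitrogen would drive chloride out; in fact the anionic N1 already has its lone pairs and gives one up to the C7-N1 double bond. It concluded that the transition state would be central because bond breaking would be advanced, the new bond would be partly made and the isocyanate would be strongly stabilised.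

Now we turn to the calculation, one question at a time. The path runs in one stage. The saddle point on that path has a single imaginary frequency of 466i cm-1.

Take the carbon that migrates. In the calculation, C8-C7 starts from a C8-C7 distance of 1.55 Å at the reactant end of the path and stands at a C8-C7 distance of 1.77 Å at the transition state. The forecast of 1.95 Å for C8-C7 was 0.18 Å too long.

Next, look at the chlorine. The optimised structures give an N1-Cl3 distance of 1.82 Å at the reactant end of the path and an N1-Cl3 distance of 2.44 Å at the transition state. The forecast of 2.35 Å for N1-Cl3 was 0.09 Å too short, which counts as a hit.

The new bond belongs in the same account: the saddle point shows a C8-N1 distance of 2.11 Å, and the path closes with a C8-N1 distance of 1.45 Å at the product end of the path. In the imaginary mode the stretching divides up as well: of the stretching of the three forming and breaking bonds in the imaginary mode, N1-Cl3 makes up 46%, and of the stretching of the three forming and breaking bonds in the imaginary mode, C8-C7 makes up 36%.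

Distances are one measure, and bonds can also be followed through their orders. Bond orders are Wiberg bond orders in the IAO basis and charges are IAO charges, at B3LYP-D3(BJ)/ma-def2-SVP (with p functions on hydrogen). Go through the three bonds in turn: C8-N1 has made 25% of its change in bond order at the transition state; C8-C7 has made 41% of its change in bond order; N1-Cl3 has made 66% of its change in bond order. On average the three forming and breaking bonds stand at 44% of their change in bond order.

So where on the path does the saddle point stand? The blind forecast that the transition state would be central holds: the transition state is central.

Within that structure the bonds can still be compared. N1-Cl3 is further along than C8-N1 at the transition state, and N1-Cl3 is further along than C8-C7 at the transition state. The two bonds that break can be set side by side: the bond order of C8-C7 at the transition state, 0.54, is larger than that of N1-Cl3, 0.31. Around C7 the same structure has a C7-N1 bond order of 1.75 at the transition state and an O9-C7 bond order of 1.61.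

The atoms at the two ends of the breaking N1-Cl3 bond can be followed through their charges. The calculation assigns -0.14 e on Cl3 at the reactant end of the path and -0.72 e on Cl3 at the transition state. For the nitrogen, the corresponding values are -0.54 e on N1 at the reactant end of the path and -0.34 e on N1 at the transition state.

That leaves the energy, which was the other half of your question. Barriers are counted from the minimum at the reactant end of the path; unless something else is named they are given in electronic energy with zero-point energy, in a conductor-like polarizable continuum model of water, at ωB97M-V/def2-TZVP//B3LYP-D3(BJ)/ma-def2-SVP (with p functions on hydrogen); the geometries were optimised in that medium too. Between the two ends of the step lies a reaction energy of -34.9 kcal/mol in electronic energy with zero-point energy between the minima at the two ends of the path at ωB97M-V/def2-TZVP//B3LYP-D3(BJ)/ma-def2-SVP (with p functions on hydrogen) in a conductor-like polarizable continuum model of water.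

And the climb to the saddle point? The calculation gives a 20.6 kcal/mol barrier in electronic energy with zero-point energy above the minimum at the reactant end of the path at ωB97M-V/def2-TZVP//B3LYP-D3(BJ)/ma-def2-SVP (with p functions on hydrogen) in a conductor-like polarizable continuum model of water. The blind forecast of 23.0 kcal/mol for the barrier in electronic energy with zero-point energy above the minimum at the reactant end of the path at ωB97M-V/def2-TZVP//B3LYP-D3(BJ)/ma-def2-SVP (with p functions on hydrogen) in a conductor-like polarizable continuum model of water was 2.4 kcal/mol too high.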